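What did the forecaster have to work with? I list it. The two drawn structures, the bonds that change, the level and the medium. No energy, no distance, no bond order from any calculation.

I read the structures myself. The reactant is `N[C@@H:2]([OH:1])/[CH:9]=[CH:4]/O`. The product is `N/[CH:2]=[CH:9]\[CH:4](O)[OH:1]`. O1 is the oxygen of a hydroxyl group. In the reactant it sits on C2, which also bears the amino group. In the product it sits on C4, which bears a hydroxyl group of its own on both sides. C2-O1 breaks. C4-O1 forms. C4-C9 drops to a single bond. C2-C9 rises to a double bond. The reacting atoms O1, C2, C9 and C4 make a ring of four at the saddle point.

Now the forecaster's reasoning. The forecaster pictured O1 bridging the three carbons and bound weakly to both outer carbons. It reasoned that such a bridge would resemble an allyl cation paired with hydroxide, and that this separation of charge would be costly in the gas phase. The forecaster argued that the amino group should stabilise positive charge on one outer carbon, and that the hydroxyl group should do the same on the other. The barrier was therefore expected to be below that of a bare allyl alcohol, though it should remain high. Both carbon-oxygen distances were expected to be long and of like size, and the breaking bond should be somewhat the shorter. The forecaster thought that the amino-bearing carbon would grip the oxygen a little more tightly. The forecaster judged the two sides to be similarly stable, so the transition state should be central.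

I turn to the calculation, geometry before energy. The saddle point shows 2.45 Å for C4-O1 and 2.35 Å for C2-O1 at the transition state. For the bonding I need a definition: by bond order is meant the Wiberg bond order in the IAO basis, by charge the IAO charge, at B3LYP-D3(BJ)/def2-SVP on the data set's geometries. The calculation gives a C4-O1 bond order of 0.24 at the transition state and a C2-O1 bond order of 0.27. In the carbon chain it gives a C4-C9 bond order of 1.48 and a C2-C9 bond order of 1.33. On the bridging oxygen it gives a charge of -0.86 e on O1. On how far each bond has come: C4-O1 has made 24% of its change in bond order, and C2-O1 has made 74% of its change in bond order. On their mean: the two forming and breaking bonds have made 49% of their change in bond order on average.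

Now I need energies, and a convention comes with them: unless something else is named, an energy here is an electronic energy at B3LYP-D3/TZVP in the gas phase, and a barrier is counted from the reactant as the data set optimised it on its own. The saddle point and the energies, at B3LYP-D3/TZVP, come from the RGD1 data set, which assigned the saddle point to this reaction with a trained classifier and reports no path followed from it at a DFT level; ours, on the data set's geometries, are the bond orders and charges, at B3LYP-D3(BJ)/def2-SVP. The calculation gives a barrier of 47.3 kcal/mol in electronic energy at B3LYP-D3/TZVP in the gas phase (above the reactant as the data set optimised it on its own). Between the two sides it gives a -9.0 kcal/mol reaction energy in electronic energy at B3LYP-D3/TZVP in the gas phase (between the molecules of the two sides, each as the data set optimised it on its own). At this level the calculation puts the product further below the reactant than the forecaster's guess of similar stability implied. For the way back it gives a reverse barrier of 56.2 kcal/mol in electronic energy at B3LYP-D3/TZVP in the gas phase (above the product as the data set optimised it on its own).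

I go through the items one at a time. On the forming bond: the blind forecast of 2.15 Å for C4-O1 at the transition state came out 0.30 Å too short. On the breaking bond: the forecast of 2.05 Å for C2-O1 came out 0.30 Å too short. On the position of the saddle point: the blind forecast that the transition state would be central holds: this is a central transition state. On the height: the blind forecast of 35.0 kcal/mol for the barrier in electronic energy at B3LYP-D3/TZVP in the gas phase (above the reactant as the data set optimised it on its own) came out 12.3 kcal/mol too low.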